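In `CC(=O)[N-:5][N+:1](C)=[CH2:3].CC[C:7]#[CH:6]>>CC[C:7]1=[CH:6][CH2:3][N:1](C)[N:5]1C(C)=O`, an acetyl group sits on N5, a methyl group on N1 and an ethyl group on C7, while C3 and C6 carry hydrogen alone. The step drawn here, read from left to right, is a 1,3-dipolar cycloaddition of an azomethine imine to an alkyne. The azomethine imine `[CH2:3]=[N+:1](C)[N-:5]C(C)=O` is an open chain whose three reacting atoms run N5, N1, C3. N5 bears a formal negative charge and is bonded to the carbonyl carbon of the acetyl group, so a carbonyl group stands directly next to this reacting nitrogen. N1 bears a formal positive charge and holds its methyl group; it is joined to N5 by a single bond and to C3 by a double bond. C3 is a methylene end, with two hydrogens and no other substituent. The alkyne `[CH:6]#[C:7]CC` contributes its two triply bonded carbons. C6 is the terminal carbon and holds one hydrogen. C7 is the internal carbon and holds the ethyl group, whose methylene carbon is the atom next to the triple bond. The two ends of the chain, C3 and N5, each meet one alkyne carbon. C3-C6 forms as a new bond between the methylene end and the terminal carbon. N5-C7 forms as a new bond between the acetyl-bearing nitrogen and the ethyl-bearing carbon. Two bonds form in this way, and no atom or group leaves either molecule. C3-N1 drops to a single bond, and C6-C7 drops to a double bond. The product `CC[C:7]1=[CH:6][CH2:3][N:1](C)[N:5]1C(C)=O` holds a five-membered ring with two adjacent nitrogens and one carbon-carbon double bond, and it is drawn with no formal charges. In this ring, C3 is a methylene group between N1 and C6, and C6 still holds its hydrogen. C7 carries the ethyl group and is bonded to N5, which carries the acetyl group, and N1 carries the methyl group.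
Energies are electronic, at B3LYP-D3(BJ)/def2-SVP in the gas phase, counted from the complex of the two partners; how far a bond has come means the share made of its change in Wiberg bond order between the path's two ends. 10.9 kcal/mol is the barrier, -56.0 kcal/mol the reaction energy. At the saddle point C3-C6 measures 2.17 Å (bond order 0.33) and N5-C7 measures 2.44 Å (bond order 0.20). On the mean the two forming bonds have come 26% of their way at the saddle point; the 57 steps of its class computed alike show a median of 24%, eight of ten between 23% and 26%: this step lies at the upper edge of that span. These steps split at their median reaction energy, -58.7 kcal/mol: the more downhill half has its saddle points at a median of 24%, the other half at 25%: in this class the two halves do not part clearly; this step is of the less downhill half. Taken class by class, 87 classes computed alike: the classes' saddle points lie at a median of 27% in the third with the most downhill median reaction energies (-107.9 kcal/mol to -31.5 kcal/mol), 39% in the middle third, 51% in the third at the uphill end (-9.5 kcal/mol to +39.7 kcal/mol); this step's class, at -58.7 kcal/mol, belongs to the first third; for related steps textbooks know this direction, the more downhill the earlier the saddle point, as the Hammond postulate.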